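`Cl/[CH:2]=[CH:7]/[CH:9]=[CH2:1].CC(C)[CH:4]=[O:8]>>CC(C)[C@H:4]1[CH2:1][CH:9]=[CH:7][C@H:2](Cl)[O:8]1`

`Cl/[CH:2]=[CH:7]/[CH:9]=[CH2:1].C1CC1[CH:4]=[O:8]>>Cl[C@H:2]1[CH:7]=[CH:9][CH2:1][C@H:4](C2CC2)[O:8]1`

Taken from left to right as drawn, each of the two reactions is a hetero-Diels-Alder reaction of a diene with a heterodienophile.

Both the isopropyl member and the cyclopropyl member start from one diene, a four-carbon chain in the sequence C1, C9, C7, C2, with chlorine on C2 and a methylene end at C1. The second molecule on the left-hand side of each member is an aldehyde, with C4 and O8 as the carbon and oxygen of its carbonyl group. The right-hand side of each member is one molecule, a six-membered ring of five carbons and one oxygen, in the sequence C4, C1, C9, C7, C2, O8. Two bonds form: C1-C4 joins the methylene end of the diene to the aldehyde carbon, and C2-O8 joins the chlorine-bearing carbon to the aldehyde oxygen. C1-C9, C7-C2 and C4-O8 each drop to a single bond, and C9-C7 rises to a double bond. The one group that is changed is an isopropyl group in the isopropyl member and a cyclopropyl group in the cyclopropyl member. On the left-hand side it is attached to the carbonyl carbon C4. On the right-hand side it is attached to that same atom, now the ring carbon between O8 and C1, so on both sides it stands directly on an atom whose bonds change.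

Either member's reaction energy is a difference between the separate, relaxed molecules of the two sides: right-hand side less left-hand side; at neither level is a structure relaxed again: reactants and products stand as optimised at B3LYP-D3(BJ)/def2-SVP; reaction energies are ranked with their signs, the more negative being the lower, and not ranked at 1.0 kcal/mol or less apart; neither the kind of energy nor the medium changes: each number is an electronic reaction energy in the gas phase. The reaction energies at B3LYP-D3(BJ)/def2-SVP are -32.0 kcal/mol (the isopropyl member) and -29.3 kcal/mol (the cyclopropyl member): the isopropyl member is lower in reaction energy by 2.7 kcal/mol. The isopropyl member's reaction energy at ωB97M-V/def2-TZVP amounts to -32.3 kcal/mol, the cyclopropyl member's to -29.4 kcal/mol: a difference of 2.9 kcal/mol, and the isopropyl member lies lower. On paper, the cyclopropyl member's reaction forwards and the isopropyl member's backwards add up to an exchange, whose energy is the cyclopropyl member's reaction energy less the isopropyl member's. The isopropyl member's reaction energy shifts by -0.3 kcal/mol between B3LYP-D3(BJ)/def2-SVP and ωB97M-V/def2-TZVP; the cyclopropyl member's shifts by -0.1 kcal/mol; the difference was +2.7 kcal/mol and becomes +2.9 kcal/mol: a change of 0.2 kcal/mol. From 1,358 reactions of this class 1,499 pairs were formed and counted: a pair's difference changes by a median of 0.5 kcal/mol, against 1.3 kcal/mol for a reaction energy alone, both as sizes; in eight pairs out of ten the change is 1.3 kcal/mol or less; ranking is possible at B3LYP-D3(BJ)/def2-SVP for 1,075 pairs: at ωB97M-V/def2-TZVP the ranking comes out the same in 960, opposite in 2, too close to call in 113; this pair was itself counted for the class. If a pair is a new one of this class, estimate the difference at ωB97M-V/def2-TZVP by the one at B3LYP-D3(BJ)/def2-SVP; eight times out of ten the two lie within 1.3 kcal/mol; in 960 of the 1,075 ranked pairs the lower member stays the same; a difference changes by 0.5 kcal/mol in the median, a reaction energy on its own shifts by 1.3 kcal/mol: at least twice as much; whether either level is right in itself, these counts do not say. In this pair the difference changes by 0.2 kcal/mol, within the rule's 1.3 kcal/mol; the ranking is the same both times: the isopropyl member lies lower at B3LYP-D3(BJ)/def2-SVP and at ωB97M-V/def2-TZVP.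

How often such an estimate holds was counted on some computed cases of the class; for further cases it may hold less often.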